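On seeing the structures, the forecaster thought of a cyclic group transfer in which a saturated alkyl carbon would be the migrating group. What has to happen can be read from the drawing, `C[C:5](N)=[O:8].C[CH2:9][NH:6][OH:4]>>C[C:5](N)([OH:8])[CH2:9]C.[O:4]=[NH:6]`. C9-C5 forms and C9-N6 breaks, so the methylene carbon of the ethyl group changes hands. O4-H4 breaks and H4-O8 forms, so the hydroxyl hydrogen passes from one oxygen to the other. The products are `C[CH2:9][C:5](C)(N)[OH:8]` and `[NH:6]=[O:4]`. To keep the names straight, partner A is `C[CH2:9][NH:6][OH:4]`, which bears H4, O4, N6 and C9, and partner B is `C[C:5](N)=[O:8]`, which bears C5 and O8.

How high would the barrier be? The forecaster reasoned that a tetrahedral carbon would have no low-lying orbital to bridge two partners at once. It reasoned that the carbon of the amide would be deactivated by the amino lone pair. The passage of the hydrogen between the two oxygens was expected to bring the cost down hardly at all, so the alkyl migration should set the barrier. Where would the hydrogen be? The forecaster pictured it between the two oxygens, with its old bond stretched, and it thought that such a transfer would be soft. The carbon transfer was expected to be midway, and the forecaster concluded that the transition state would be central.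

What must be known next is the geometry of the saddle point. In the calculation the reacting atoms form a ring of six atoms there, with a single imaginary frequency of 494i cm-1. Where does the hydrogen start? The optimised path begins with an O4-H4 distance of 0.99 Å at the reactant end of the path. At the saddle point the structure has an O4-H4 distance of 1.54 Å at the transition state. On this bond, the forecast of 1.18 Å for O4-H4 is 0.36 Å shorter than the calculated value. And the other side of the hydrogen? The computed geometry shows an H4-O8 distance of 1.02 Å, to be set beside an H4-O8 distance of 0.97 Å at the product end of the path. The blind forecast of 1.22 Å for H4-O8 at the transition state is 0.20 Å longer than the calculated value.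

What of the carbon? The migrating C9 stands with a C9-C5 distance of 2.29 Å and a C9-N6 distance of 2.34 Å.

Lengths alone leave open how far each bond has changed. A convention is needed for that: by bond order is meant the Wiberg bond order in the IAO basis, by charge the IAO charge, at B3LYP-D3(BJ)/def2-SVP. For the hydrogen, O4-H4 has made 80% of its change in bond order at the transition state, and H4-O8 has made 78% of its change in bond order. For the carbon, C9-N6 has made 65% of its change in bond order, while C9-C5 has made 37% of its change in bond order. Which motion carries the system over the top? In the calculation, of the stretching of the four forming and breaking bonds in the imaginary mode, C9-C5 makes up 54%, and of the stretching of the four forming and breaking bonds in the imaginary mode, O4-H4 makes up 28%. Over the whole set, on average the four forming and breaking bonds stand at 65% of their change in bond order at the transition state. As to the place of the saddle point along the path, the blind forecast that the transition state would be central does not hold: the saddle point is late.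

What does it cost to reach such a shape? Before any energy, the convention: the level is ωB97M-V/def2-TZVP//B3LYP-D3(BJ)/def2-SVP in the gas phase and the energies are given in electronic energy, unless something else is named; a barrier is counted from the separated molecules. The price of bending each molecule is split unevenly, for the electronic distortion energy of partner A at B3LYP-D3(BJ)/def2-SVP in the gas phase, 144.5 kcal/mol, is larger than that of partner B, 23.1 kcal/mol. Against this stands an electronic interaction energy of -95.9 kcal/mol between the two distorted partners at the transition state at B3LYP-D3(BJ)/def2-SVP in the gas phase. The 144.5 kcal/mol of electronic energy to distort partner A, the 23.1 kcal/mol of electronic energy to distort partner B and the electronic interaction energy of -95.9 kcal/mol between them add up to the barrier of 71.7 kcal/mol in electronic energy above the separated molecules at B3LYP-D3(BJ)/def2-SVP in the gas phase. Where do the products lie? The calculation finds a reaction energy of 32.5 kcal/mol in electronic energy between the separate, relaxed molecules of the two sides at ωB97M-V/def2-TZVP//B3LYP-D3(BJ)/def2-SVP in the gas phase. There remains the height of the saddle point itself, which comes out as a barrier of 86.2 kcal/mol in electronic energy above the separated molecules at ωB97M-V/def2-TZVP//B3LYP-D3(BJ)/def2-SVP in the gas phase. Here the blind forecast of 52.0 kcal/mol for the barrier in electronic energy above the separated molecules at ωB97M-V/def2-TZVP//B3LYP-D3(BJ)/def2-SVP in the gas phase lies 34.2 kcal/mol under the calculated value.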